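At the reactant end of the path, before any bond has started to change, stands the intact cyclobutanone `C[Si](C)(C)C[C@H]1CCC1=O`; the reaction as drawn is `C[Si](C)(C)C[C@H:1]1[CH2:4][CH2:5][C:9]1=O>>C[Si](C)(C)C[CH:1]=[C:9]=O.[CH2:4]=[CH2:5]`. The step drawn here, read from left to right, is a [2+2] cycloreversion of a cyclobutanone to a ketene and an alkene.

The reactant is a four-membered carbocycle with a ketone carbonyl as one of its members. Reading round the ring by the labels gives C1, C4, C5 and C9, and C9 closes back on C1. C9 is the carbonyl carbon and carries the oxygen as its one substituent outside the ring. C4 and C5 are plain methylene carbons, each with two hydrogens. C1 is the one substituted ring carbon and the one stereocentre drawn: it bears a hydrogen and a trimethylsilylmethyl group, that is, a methylene carbon joined to a silicon atom with three methyl groups. The silicon thus stands one carbon away from C1, and C1 is directly bonded to the carbonyl carbon C9.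

Two bonds break in this step, C1-C4 and C5-C9. They share no atom, and each ties one of the pair C1 and C9 to one of the pair C4 and C5. C1-C4 joins the substituted carbon to a methylene carbon; C5-C9 joins the other methylene carbon to the carbonyl carbon. The ring bonds that remain are C1-C9 and C4-C5, and each of these pairs of atoms is already bonded in the reactant. C1-C9 rises to a double bond, and with the oxygen kept on C9 this part of the ring becomes the ketene `C[Si](C)(C)C[CH:1]=[C:9]=O`. C4-C5 rises to a double bond and gives ethene, `[CH2:4]=[CH2:5]`. The silicon-bearing substituent stays on C1 and passes into the ketene, where C1 holds the hydrogen and the trimethylsilylmethyl group and the drawn stereocentre is gone. Ethene carries the four hydrogens of C4 and C5. The path followed from the saddle point links this cyclobutanone at one end with the ketene and ethene at the other.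

Counted from the minimum at the reactant end of the path, the energies are electronic, at B3LYP-D3(BJ)/def2-SVP in the gas phase; how far a bond has come is measured by the share made of its change in Wiberg bond order from end to end of the path. 47.6 kcal/mol up to the saddle point, +27.1 kcal/mol from end to end of the path. The saddle point in numbers: C1-C4 2.65 Å (bond order 0.22) and C5-C9 1.81 Å (bond order 0.53). There the two breaking bonds have come 61% of their way on the mean; in its class, 32 steps computed alike, the median is 52% and eight of ten lie between 49% and 56%: this step lies over the upper end of that span. Halved at the median of their reaction energies, +22.7 kcal/mol, these steps show a median of 51% at the saddle points of the less uphill half and of 52% in the other half: in this class the two halves do not part clearly; this step is of the more uphill half. Three classes computed alike, in the order of their median reaction energies, each with that median and with the median of how far the bonds have come at its saddle points: a 1,3-dipolar cycloaddition of an azomethine ylide to an alkene, 258 steps: -43.0 kcal/mol, 27%; a loss of carbon dioxide from a beta-lactone ([2+2] cycloreversion to an alkene), 142 steps: -14.7 kcal/mol, 59%; this step's class, 32 steps: +22.7 kcal/mol, 52%. Of every 100 steps of this step's class 97 have the bond in C1-C4's place further along at the saddle point, 0 the one in C5-C9's place, and in 3 the two are level or no call can be made; in this step C1-C4 is the further along.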